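`C[C@@H:4]1[O:9][O:2][O:7][C@H:6]1C`

C4 and C6, two adjacent ring carbons, each bear one methyl group and one hydrogen in the reaction `C[C@@H:4]1[O:9][O:2][O:7][C@H:6]1C>>C[CH:4]=[O:9].C/[CH:6]=[O+:7]\[O-:2]`. As drawn, from left to right, this step is a cycloreversion of a primary ozonide to a carbonyl oxide and a carbonyl compound. The reactant `C[C@@H:4]1[O:9][O:2][O:7][C@H:6]1C` is a five-membered ring of two carbons and three oxygens in a row. C4 carries O9, C6 carries O7, and O2 is the middle oxygen, bonded to both O7 and O9. The product side has two separate molecules. The carbonyl compound `C[CH:4]=[O:9]` contains C4, with its methyl group and hydrogen, and O9. The carbonyl oxide `C/[CH:6]=[O+:7]\[O-:2]` contains C6, with its methyl group and hydrogen, then O7 and O2; O7 bears a formal positive charge and the terminal O2 a formal negative charge. The ring opens at two places: C6-C4 breaks and O2-O9 breaks. No new pair of atoms is joined on the product side. C6-O7 rises to a double bond, and O9-C4 rises to a double bond. One set of geometries, optimised at B3LYP-D3(BJ)/def2-SVP, serves both levels; the comparison is of electronic energies in the gas phase; by reaction energy is meant the difference between the separate, relaxed molecules of the two sides. This step's reaction energy reads -6.3 kcal/mol at B3LYP/def2-SVP and -2.2 kcal/mol at B3LYP-D3(BJ)/def2-SVP; that is a shift of +4.1 kcal/mol. For this class (31 counted steps), the median shift is +4.4 kcal/mol, with eight of ten between +3.4 kcal/mol and +5.3 kcal/mol; among those counted, this step lies inside that span. As to a further step of the class, add 4.4 kcal/mol to its reaction energy at B3LYP/def2-SVP to estimate the one at B3LYP-D3(BJ)/def2-SVP, allowing 1.0 kcal/mol, as far as that span reaches from the median; the margin is on the shift between the two levels alone, not on how accurate either level is. On this step: -6.3 kcal/mol plus 4.4 kcal/mol gives -1.9 kcal/mol; the calculation at B3LYP-D3(BJ)/def2-SVP has -2.2 kcal/mol; the two values lie 0.3 kcal/mol apart, inside the margin.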